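How high is the barrier for the step `C[Si](C)(C)[C:5]1=[CH:7][C@@H:2](C)[S:3](=O)(=O)[CH2:9]1>>C[Si](C)(C)[C:5](/[CH:7]=[CH:2]\C)=[CH2:9].O=[S:3]=O`, and what does its transition state look like?

The forecaster saw a ring that should shed sulfur dioxide as one fragment, through a single transition state in which both carbon-sulfur bonds should be partly broken. The step drawn here, read from left to right, is a cheletropic loss of sulfur dioxide from a 3-sulfolene to a diene.

Let us read the drawing slowly. The ring of the reactant has five members. It runs from S3 through C2, C7, C5 and C9 back to S3. S3 carries two oxygens, C2 bears a methyl group, C5 bears the trimethylsilyl group, and C9 is an unsubstituted methylene. C5 and C7 share the drawn double bond. In the step, C2-S3 and C9-S3 break, and S3 leaves with its two oxygens. On the product side C2-C7 rises to a double bond, C5-C9 rises to a double bond, and C7-C5 drops to a single bond.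

The forecaster reasoned that the methyl group on C2 should stabilise any positive or radical character developing at that carbon. It thought that this methyl group should also press against the sulfonyl oxygens. The forecaster concluded that C2-S3 should be the longer bond at the transition state, and that C9-S3 should stay the shorter one on its unsubstituted methylene. Both distances were expected to stretch clearly beyond normal single-bond lengths. The forecaster judged the trimethylsilyl group on C5 to be remote from the breaking bonds, and it expected that group to lower the barrier slightly. The barrier should depend mainly on the cost of stretching two carbon-sulfur bonds before the stability of sulfur dioxide and the new conjugation pay that cost back. The forecaster pictured the transition state near the middle of the path; it reasoned that bond breaking should have gone a good way while the carbon skeleton should still be short of the finished diene.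

Now to the calculation. The path runs in one stage. Its saddle point has a single imaginary frequency of 325i cm-1.

Take the sulfur bond at the carbon with the methyl group. The optimised ring has C2-S3 at 1.86 Å at the reactant end of the path, and the saddle point has C2-S3 at 2.44 Å at the transition state. The forecast of 2.55 Å for C2-S3 was 0.11 Å too long, which counts as a hit.

The other sulfur bond sits at the methylene end. Here the ring has C9-S3 at 1.84 Å at the reactant end of the path, and the saddle point has C9-S3 at 2.25 Å at the transition state. On that distance, the forecast of 2.30 Å for C9-S3 was 0.05 Å too long, which counts as a hit.

Look next at the motion along the imaginary mode. Of the stretching of the two breaking bonds in the imaginary mode, C2-S3 makes up 43%, and of the stretching of the two breaking bonds in the imaginary mode, C9-S3 makes up 57%.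

The charges are IAO charges and the bond orders are of Wiberg's kind, in the IAO basis, at B3LYP-D3(BJ)/def2-SVP. For the two breaking bonds the saddle point has a bond order of 0.28 for C2-S3 at the transition state and a bond order of 0.38 for C9-S3. The carbon chain of four atoms shows a bond order of 1.39 for C2-C7, a bond order of 1.35 for C5-C9 and a bond order of 1.47 for C7-C5. Sulfur can be followed as well: S3 carries a charge of 1.89 e on S3 at the reactant end of the path and a charge of 1.49 e on S3 at the transition state.

How far along the path does that put the saddle point? C2-S3 has covered 62% of the way to its product bond order, and C9-S3 has covered 52% of the way to its product bond order. On average the two breaking bonds stand at 57% of their change in bond order, with a synchronicity of 0.91 at the transition state. The blind forecast that the transition state would be central holds: the transition state is central.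

That leaves the height of the climb. Energies are given in electronic energy at ωB97M-V/def2-TZVP//B3LYP-D3(BJ)/def2-SVP in the gas phase, unless something else is named, and a barrier is counted from the minimum at the reactant end of the path. The overall balance of the step is a reaction energy in electronic energy between the minima at the two ends of the path at ωB97M-V/def2-TZVP//B3LYP-D3(BJ)/def2-SVP in the gas phase that comes to 17.9 kcal/mol.

The surrounding medium enters next, as a continuum. Going from the gas phase to the SMD (solvation model based on density) continuum model of toluene at B3LYP-D3(BJ)/def2-SVP, in electronic energy, raises the barrier, counted from the reactant at its lowest located minimum, by 1.1 kcal/mol. Going from the gas phase to the SMD (solvation model based on density) continuum model of acetonitrile at B3LYP-D3(BJ)/def2-SVP, in electronic energy, raises the barrier, counted from the reactant at its lowest located minimum, by 1.8 kcal/mol.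

Now the climb itself, across the methods. With the saddle point and the minima on both sides kept as optimised at B3LYP-D3(BJ)/def2-SVP, the barrier in electronic energy above the minimum at the reactant end of the path in the gas phase comes to 23.5 kcal/mol at B3LYP-D3(BJ)/def2-SVP, 36.8 kcal/mol at M06-2X/def2-TZVP, 33.2 kcal/mol at ωB97X-D/def2-SVP, 39.5 kcal/mol at ωB97X-D/def2-TZVP and 39.1 kcal/mol at ωB97M-V/def2-TZVP. The blind forecast of 34.0 kcal/mol for the barrier in electronic energy above the minimum at the reactant end of the path at ωB97M-V/def2-TZVP//B3LYP-D3(BJ)/def2-SVP in the gas phase was 5.1 kcal/mol too low.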